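Let us put the two reactants side by side on the board: `C[CH2:4][NH:2][C:3](C)=O` for the methyl member and `C[CH2:4][NH:2][C:3](N)=O` for the amino member. In both, N2 sits between the carbonyl carbon C3 and the ethyl carbon C4, and C4 carries H4. The labelled reaction of the methyl member is `C[C:3](=O)[NH:2][CH2:4]C>>[H]/[N:2]=[CH:4]\C.C[CH:3]=O`, and the amino one reads the same way with the other group on C3. Between reactant and products, C3-H4 forms, C4-H4 breaks and N2-C3 breaks. The reacting atoms N2, C3, C4 and H4 make a ring of four atoms at the saddle point. The products are the imine `[H]/N=C\C` in both cases, with `C[CH:3]=O` or `N[CH:3]=O` beside it. The one group that we change sits directly on C3, an atom that takes on one bond and gives up another.

What would one say from the drawings alone? The forecaster pictured C3 taking up H4 with hydride character while its bond to N2 is given up. It reasoned that the step should depend on how readily C3 accepts that hydrogen and on how strong the bond to N2 is. The forecaster argued that an amino group on C3 would feed a second lone pair into the carbonyl, and that this would strengthen the bond to N2 (a mistake, since that lone pair competes with N2's own and lessens the double-bond character of N2-C3) and make C3 a poorer acceptor. The methyl group was thought to donate only weakly. The forecaster also reasoned that the added stabilisation of the amino reactant would not be recovered at the saddle point. It therefore expected the methyl member to have the lower barrier, with a gap that should stay small.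

Before any energy goes on the board, a convention: unless something else is named, an energy here is an electronic energy at B3LYP-D3/TZVP in the gas phase, and a barrier is counted from the reactant as the data set optimised it on its own. The energies are the RGD1 data set's own, at B3LYP-D3/TZVP; the set assigned each saddle point to its reaction with a trained classifier and reports no path followed from any of them at a DFT level; bond orders and charges are ours, at B3LYP-D3(BJ)/def2-SVP on the data set's geometries. On which member lies below: the blind forecast that the methyl member would have the lower barrier holds: the barrier in electronic energy at B3LYP-D3/TZVP in the gas phase (above the reactant as the data set optimised it on its own) for the amino member, 95.2 kcal/mol, is higher than that for the methyl member, 85.2 kcal/mol. For the size of the gap, the blind forecast of 3.0 kcal/mol for the gap by which the methyl member would lie below the other, both barriers taken in electronic energy at B3LYP-D3/TZVP in the gas phase (above the reactant as the data set optimised it on its own), came out 7.0 kcal/mol too small. In the calculation, the barrier in electronic energy at B3LYP-D3/TZVP in the gas phase (above the reactant as the data set optimised it on its own) of the amino member lies 10.0 kcal/mol above that of the methyl member.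

Now we look at each saddle point, and for that we note that bond orders are Wiberg bond orders in the IAO basis and charges are IAO charges, at B3LYP-D3(BJ)/def2-SVP on the data set's geometries. The changed group stands on C3. The bond we ask about is N2-C3. For the methyl member, C3-H4 and N2-C3 are about equally far along at the transition state of the methyl member. For the amino member, at the transition state of the amino member, N2-C3 is less advanced than C3-H4, and at the transition state of the amino member, N2-C3 is less advanced than C4-H4. On how evenly the bonds change, the synchronicity at the transition state of the methyl member, 0.94, is larger than that at the transition state of the amino member, 0.85. Averaged over the bonds, the mean share of their change in bond order that the three forming and breaking bonds have made at the transition state of the methyl member, 61%, and that at the transition state of the amino member, 60%, are about the same. As to position, the transition state of the methyl member is late, while the transition state of the amino member is central. Where the step comes out on the product side is another matter: the reaction energy in electronic energy at B3LYP-D3/TZVP in the gas phase (between the molecules of the two sides, each as the data set optimised it on its own) for the methyl member, 36.3 kcal/mol, is higher than that for the amino member, 28.1 kcal/mol.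

The charges come next, around the ring. At the carbon that bears the group, the charge on C3 at the transition state of the amino member, 0.41 e, is more positive than that at the transition state of the methyl member, 0.35 e. At the hydrogen, the charge on H4 at the transition state of the amino member, 0.03 e, is more negative than that at the transition state of the methyl member, 0.06 e, and at its old partner, the charge on C4 at the transition state of the methyl member, 0.10 e, is more negative than that at the transition state of the amino member, 0.13 e. At the nitrogen, the charge on N2 at the transition state of the amino member, -0.44 e, is more positive than that at the transition state of the methyl member, -0.50 e. Which charge on N2 goes with the lower barrier in this pair?

In this pair the lower barrier in electronic energy at B3LYP-D3/TZVP in the gas phase goes with the more negative charge on N2 at the transition state.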